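`C[C:1]1=[CH:5][C:9](=O)[C@H:6]1C1CC1`

The bonds to be made and broken, C9-C6, C9-C5, C1-C6 and C5-C1, are the four bonds of the reactant's four-membered ring, as the labelled reaction displays: `C[C:1]1=[CH:5][C:9](=O)[C@H:6]1C1CC1>>C/[C:1]([CH:5]=[C:9]=O)=[CH:6]\C1CC1`. The step drawn here, read from left to right, is an electrocyclic ring opening of a cyclobutenone to a vinylketene. In the reactant the ring of carbon atoms runs from C1 to C5, on to C9, on to C6 and back to C1. C1 carries a methyl group and is joined to C5 by the ring double bond. C5 carries one hydrogen. C9 is the carbonyl carbon, with its oxygen outside the ring. C6 is the saturated ring carbon: it carries one hydrogen and a cyclopropyl group, and it is a stereocentre with its configuration drawn. C6 stands between C9 and C1, so the carbonyl carbon and the carbon with the cyclopropyl group are direct neighbours. C9-C6 breaks, and it is the one bond lost in the step. The other three changes stay on pairs of atoms already joined. C9-C5 rises to a double bond, C1-C6 rises to a double bond, and C5-C1 drops to a single bond. The three-membered ring of the cyclopropyl group stands outside all of these changes. The product is an open chain: C9 now bears two double bonds, one to its oxygen and one to C5, and C6 is an alkene carbon whose cyclopropyl group stands on the same side of the C1-C6 double bond as the methyl group on C1. Geometries from B3LYP-D3(BJ)/def2-SVP; on them electronic energies in the gas phase, barriers from the reactant at its lowest located minimum. +0.6 kcal/mol: by so much this step's barrier moves from B3LYP/def2-SVP, 24.5 kcal/mol, to B3LYP-D3(BJ)/def2-SVP, 25.1 kcal/mol. Eight of ten of the 578 steps of its class computed alike show a move between -1.3 kcal/mol and +0.1 kcal/mol, with a median of -0.5 kcal/mol: this step lies over the upper end of that span. Between B3LYP/def2-SVP and B3LYP-D3(BJ)/def2-SVP the class's median move is small, -0.5 kcal/mol: on a next step of this class computed alike it is the allowance that counts: 0.8 kcal/mol around the barrier at B3LYP/def2-SVP with the median added, as in eight of ten or more of these steps. For this step the sum is 24.0 kcal/mol and the barrier at B3LYP-D3(BJ)/def2-SVP 25.1 kcal/mol: 1.1 kcal/mol apart, outside the allowance.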